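`Cl[B:6](Cl)[CH2:1]/[CH:3]=[CH:2]/c1ccc(Br)cc1>>Cl[B:6](Cl)[C@@H:2](c1ccc(Br)cc1)[CH:3]=[CH2:1]`

`C[Si](C)(C)/[CH:2]=[CH:3]/[CH2:1][B:6](Cl)Cl>>C[Si](C)(C)[C@H:2]([CH:3]=[CH2:1])[B:6](Cl)Cl`

The two reactions drawn here belong to one class: read from left to right, each is a 1,3-borotropic shift of an allylboron compound.

In the 4-bromophenyl member and the trimethylsilyl member alike, the boron atom B6 carries two chlorine atoms and keeps both on each side of the arrow. Each reactant has B6 on the methylene carbon C1. C1 is joined to C3, and C3 is doubly bonded to C2, with the double bond drawn trans. The new bond B6-C2 forms and B6-C1 breaks. In the same step, C1-C3 rises to a double bond and C3-C2 drops to a single bond. The one group that differs stands on C2, the atom that receives the new bond to boron. The 4-bromophenyl member has a benzene ring attached there through a ring carbon, with bromine at the ring position opposite that attachment; the trimethylsilyl member has a silicon atom bearing three methyl groups. Either group is attached directly to this reacting atom and stays on it in the product. Each product has B6, one hydrogen, the varied group and a vinyl group on C2, and C1 is now a terminal methylene end. C2 is thus a stereocentre, drawn with one configuration in each product.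

All barriers here come from one level, B3LYP-D3(BJ)/def2-SVP, in the gas phase; at 1.0 kcal/mol or less a gap counts as too close to call; the two barriers have one kind of zero: the reactant at its lowest located minimum; the geometries come from B3LYP-D3(BJ)/def2-SVP for both kinds of energy, the harmonic frequencies from the same level; for the free energies every molecule counts as an ideal gas at 1 atm and 298.15 K.

For the 4-bromophenyl member the barrier in electronic energy is 26.1 kcal/mol, for the trimethylsilyl member it is 21.2 kcal/mol: the two lie 4.9 kcal/mol apart, and the trimethylsilyl member has the lower barrier.

The barriers in free energy are 28.4 kcal/mol for the 4-bromophenyl member and 23.8 kcal/mol for the trimethylsilyl member, a gap of 4.6 kcal/mol with the trimethylsilyl member as the lower.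

Between electronic energy and free energy the two barriers move by +2.3 kcal/mol (the 4-bromophenyl member) and +2.6 kcal/mol (the trimethylsilyl member); the trimethylsilyl member's barrier less the 4-bromophenyl member's makes a gap of -4.9 kcal/mol before the change and of -4.6 kcal/mol after, a move of 0.3 kcal/mol.

Across 90 counted pairs of 91 reactions in this class, 2.5 kcal/mol is the median size of a barrier's move and 0.6 kcal/mol that of a gap's; eight of ten gaps move by 1.0 kcal/mol or less; among the 56 pairs with a called gap in electronic energy the order is the same in free energy for 52, the other way round for none and too close to call for 4; this pair is among those counted.

As for a further pair of this class, the gap in free energy is usually found within 1.0 kcal/mol of the gap in electronic energy; the barriers themselves move at least twice as far: 2.5 kcal/mol in the median against 0.6 kcal/mol; the 1.0 kcal/mol comes from the spread of the gaps' moves and holds nothing of the error of the harmonic treatment.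

Here the gap moves by 0.3 kcal/mol and so lies within the 1.0 kcal/mol that eight of ten keep; the pair's order holds: the trimethylsilyl member has the lower barrier in electronic energy and in free energy.

How often such an estimate holds was counted on some computed cases of the class; for further cases it may hold less often.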